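In `O=[C:4]=[CH:7]/[CH:5]=[C:1](/c1ccc(Br)cc1)[CH:2]=[CH2:9]>>O=[C:4]1[CH2:9][CH:2]=[C:1](c2ccc(Br)cc2)[CH:5]=[CH:7]1`, one bond has to be made, C4-C9, and none has to be broken outright. Along the chain, C4-C7 drops to a single bond, C5-C1 drops to a single bond and C2-C9 drops to a single bond, while C7-C5 rises to a double bond and C1-C2 rises to a double bond. The step drawn here, read from left to right, is a six-electron ring closure of a dienylketene to a cyclohexa-2,4-dienone.

C4 is the ketene carbon that bears the oxygen, and C9 is the methylene end of the vinyl group on C1. The bromophenyl group also sits on C1 and stays outside the new ring. The ring of the drawn product has six members, all of them carbon. How far has C4-C9 come at the transition state? Do the five bonds of the chain keep pace with it? Which way does charge shift on C4 and C9? How high is the barrier, and where does the step end?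

For these questions, by bond order is meant the Wiberg bond order in the IAO basis, by charge the IAO charge, at B3LYP-D3(BJ)/def2-SVP. The saddle point of this step carries a single imaginary frequency of 488i cm-1. Its geometry has a C4-C9 distance of 2.20 Å at the transition state, and the finished ring has a C4-C9 distance of 1.53 Å at the product end of the path. The new bond appears there as C4-C9 with a bond order of 0.28 at the transition state, and C4-C9 has made 28% of its change in bond order. The two bonds bound for double-bond character show C7-C5 with a bond order of 1.31 and C1-C2 with a bond order of 1.22. The three bound for single-bond character show C4-C7 with a bond order of 1.44, C5-C1 with a bond order of 1.48 and C2-C9 with a bond order of 1.61. The path has a single stage, and the transition state is early.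

Now the charges on the two atoms of the new bond. The calculation has C4 with a charge of 0.45 e at the reactant end of the path and C4 with a charge of 0.40 e at the transition state. On the other side of the gap stand C9 with a charge of -0.28 e at the reactant end of the path and C9 with a charge of -0.32 e at the transition state.

That leaves the energy. Throughout, energies are given in electronic energy with zero-point energy at ωB97M-V/def2-TZVP//B3LYP-D3(BJ)/def2-SVP in the gas phase, unless something else is named, and a barrier is counted from the minimum at the reactant end of the path. In the calculation the step has a barrier in electronic energy with zero-point energy above the minimum at the reactant end of the path at ωB97M-V/def2-TZVP//B3LYP-D3(BJ)/def2-SVP in the gas phase that comes to 10.7 kcal/mol. What does a polar continuum do to that height? Here, going from the gas phase to the SMD (solvation model based on density) continuum model of acetonitrile at B3LYP-D3(BJ)/def2-SVP, in electronic energy, moves the barrier, counted from the minimum at the reactant end of the path, by 0.7 kcal/mol, which counts as about the same. Computed from one end of the path to the other, the step comes out with a reaction energy of -26.8 kcal/mol in electronic energy with zero-point energy between the minima at the two ends of the path at ωB97M-V/def2-TZVP//B3LYP-D3(BJ)/def2-SVP in the gas phase.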